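In the labelled reaction `CC(C)(c1cccc(C#N)c1)[CH:4]=[O+:5][BH3-:8]>>CC(C)(c1cccc(C#N)c1)[CH2:4][O:5][BH2:8]`, the bond to be made is H8-C4 and the bond to be broken is B8-H8. The step drawn here, read from left to right, is a hydride shift from boron to carbon in the Lewis adduct of a borane and a carbonyl compound. The reactant is a single molecule with two parts. Its carbonyl part is an aldehyde: C4 bears one hydrogen, is doubly bonded to O5, and is singly bonded to a quaternary carbon. That quaternary carbon carries two methyl groups and a benzene ring, and the ring holds a cyano group meta to the point of attachment. The borane part is joined to O5 through B8. B8 bears three hydrogens, H8 among them, and a formal negative charge; O5 has C4 and B8 as its two neighbours and carries a formal positive charge. H8 and C4 are not bonded to each other in the reactant: the chain of atoms between them runs through B8 and O5. The two other hydrogens on B8 take part in neither the bond that forms nor the bond that breaks. The methyl groups, the benzene ring and the cyano group lie outside the named atoms and keep their bonds as drawn. One other change is visible in the drawn structures: C4-O5 drops to a single bond. B8-O5 is drawn as a single bond on both sides. The product carries no formal charge. C4 now bears two hydrogens, one of them the former H8, and B8 bears two hydrogens and O5. On geometries from B3LYP-D3(BJ)/def2-SVP throughout: electronic energies in the gas phase, with barriers from the reactant at its lowest located minimum. -0.7 kcal/mol: by so much this step's barrier moves from B3LYP-D3(BJ)/def2-SVP, 14.9 kcal/mol, to B3LYP-D3(BJ)/def2-TZVP, 14.2 kcal/mol. In its class, 120 steps computed alike, the same change comes to -0.8 kcal/mol in the median and to between -1.4 kcal/mol and -0.3 kcal/mol in eight of ten: this step lies inside that span. For a next step of this class computed alike: add the class's median to the barrier at B3LYP-D3(BJ)/def2-SVP and allow for 0.6 kcal/mol: in eight of ten or more of these steps the sum lay that near the barrier at B3LYP-D3(BJ)/def2-TZVP. For this step too the sum came within the allowance: 14.1 kcal/mol, 0.1 kcal/mol from its barrier at B3LYP-D3(BJ)/def2-TZVP; taken as it is, the barrier at B3LYP-D3(BJ)/def2-SVP misses that at B3LYP-D3(BJ)/def2-TZVP by 0.7 kcal/mol; this step is itself among the 120 steps counted.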